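`C[C:5](=[O:6])[N:3](C1OCCO1)[SiH3:1]>>C/[C:5]([O:6][SiH3:1])=[N:3]\C1OCCO1`

`CC[N:3]([SiH3:1])[C:5](C)=[O:6]>>CC/[N:3]=[C:5](\C)[O:6][SiH3:1]`

As drawn, from left to right, either reaction is a 1,3-shift of a silyl group from nitrogen to oxygen.

The two structures differ in one group, the one on N3: the 1,3-dioxolan-2-yl member carries a 1,3-dioxolan-2-yl group there, the ethyl member an ethyl group. In the ethyl member a methylene carbon joins that group to N3; in the 1,3-dioxolan-2-yl member the joining carbon is a ring carbon bonded to both ring oxygens. That ring has five atoms, two oxygens and three carbons. Each reactant is otherwise an acetamide: N3 bears the silicon Si1 and the carbonyl carbon C5, and C5 bears a methyl group and a double bond to O6. In both reactions Si1-O6 forms and Si1-N3 breaks. In the same step N3-C5 rises to a double bond and C5-O6 drops to a single bond. The varied group stands directly on N3, an atom at which a bond breaks; the bond that joins the group to N3 is drawn alike on both sides. Each product is a silyl imidate, with silicon now on O6 and the varied group on N3.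

Both members' barriers are counted from the reactant at its lowest located minimum; which barrier is the lower is said only for gaps over 1.0 kcal/mol; the energies in both media rest on the geometries optimised in the gas phase; the barriers are told in electronic energy, all of them at B3LYP-D3(BJ)/def2-SVP. The 1,3-dioxolan-2-yl member's barrier stands at 14.8 kcal/mol and the ethyl member's at 13.6 kcal/mol in the gas phase; between the two lies a gap of 1.2 kcal/mol, the ethyl member being the lower. The barriers in a conductor-like polarizable continuum model of toluene are 14.6 kcal/mol for the 1,3-dioxolan-2-yl member and 13.7 kcal/mol for the ethyl member, a gap of 0.9 kcal/mol: too close to call. Set against the gas phase, the conductor-like model of toluene moves the 1,3-dioxolan-2-yl member's barrier by -0.2 kcal/mol and the ethyl member's by +0.1 kcal/mol; the gap, the ethyl member's barrier less the 1,3-dioxolan-2-yl member's, goes from -1.2 kcal/mol to -0.9 kcal/mol: a move of 0.3 kcal/mol. Taking the counted pairs of the class together, 244 pairs of 171 reactions, a single barrier moves by a median of 0.4 kcal/mol, the gap of a pair by a median of 0.1 kcal/mol, signs left aside; eight of ten gaps keep within 0.3 kcal/mol; where the gap is called in the gas phase, in 162 pairs, the order holds in the conductor-like model of toluene in 155, turns in none and is too close to call in 7; the count holds this pair too. When a further pair of the class is taken up, the gap in the conductor-like model of toluene is estimated as the gap in the gas phase, plus or minus 0.3 kcal/mol in eight cases of ten; against a gap's 0.1 kcal/mol, a barrier's own median move is 0.4 kcal/mol: twice as much or more; none of these numbers says how accurate the continuum model is. With 0.3 kcal/mol, the move of this pair's gap lies within the 0.3 kcal/mol that eight of ten keep; and the order that is called in the gas phase cannot be called in the conductor-like model of toluene.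

How often such an estimate holds was counted on some computed cases of the class; for further cases it may hold less often.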